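How high is the barrier for this step, and what does its transition state look like?

Let us begin with the drawn structures: `[C@H](c1ccccc1)([OH:9])C#Cc1c(=O)[nH]c(n(c1C)[C@@H]1O[C@@H]([C@H]([C@H]1O)O)CO)=O.c1n(C)c[n+:8](c1)[C:7](C)=O.C([O-:6])(C)=O>>c1([nH]c(=O)n([C@H]2[C@H](O)[C@@H]([C@H](O2)CO)O)c(C)c1C#C[C@@H](c1ccccc1)[O:9][C:7](=O)C)=O.[OH:6]C(C)=O.n1(C)c[n:8]cc1`. The substrate is a secondary alcohol. O9 and H9 belong to the hydroxyl group, on a carbon that also bears a phenyl group and an alkyne. The alkyne is bonded to a six-membered ring with two carbonyl groups, and that ring carries a five-membered ring with hydroxyl groups. In the acetyl methylimidazolium, C7 is the carbonyl carbon of the acetyl group, bonded to N8 of a positively charged ring. Acetate carries the negative charge on O6. Left of the arrow stand one cation and one anion beside the substrate; right of it stand three neutral molecules. O9-C7 forms and H9-O6 forms, while C7-N8 breaks and O9-H9 breaks. The drawing shows an acyl transfer from an acyl imidazolium ion to an alcohol, with a carboxylate taking the proton.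

The forecaster was shown the structures, the changing bonds, the method and what was asked, and no number. The forecaster expected the reactants to lie as a tightly bound cluster in the gas phase. Pulling the acetate's negative charge away from the cation and onto O9 should cost energy. The alcohol was thought to be a weaker acid than acetic acid. The forecaster reasoned that the phenyl and alkynyl groups would help only slightly. The forecaster judged the acyl cation electrophilic enough to offset these costs in part. The forecaster reasoned that O9 would become a strong nucleophile only as it shed H9. The forecaster assumed acetate to be the weaker base, so it expected the proton to be shifted substantially but incompletely at the saddle point. The forecaster thought methylimidazole an excellent neutral leaving group. The forecaster pictured C7-N8 in the transition state as lengthened but not fully broken.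

Now to the calculation. The energies and geometries were obtained with the neural network potential OrbMol v2. The potential aims to copy ωB97M-V with def2-TZVPD. A small network trained on similar steps at the potential's target DFT level corrected each electronic energy. The measure is gas-phase electronic energy, from the minimum at the start of the path; at the reactant end the molecules lie together as a single complex.

For the reactants as drawn, the calculation shows an activation barrier of 8.2 kcal/mol. The blind forecast of 12.0 kcal/mol for the barrier was 3.8 kcal/mol too high. The step as a whole comes with a -13.4 kcal/mol reaction energy from the first minimum to the last, the products lying together as one complex. The barrier counts from one arrangement and conformer of the partners, and a lower one may exist.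

What do the bonds look like at the saddle point? Wiberg bond orders were taken from GFN2-xTB. The new bonds show an O9-C7 bond order of 0.30 in the transition structure and an H9-O6 bond order of 0.51. The other pair shows a C7-N8 bond order of 0.84 and an O9-H9 bond order of 0.32.

In distances, the computed structure has O9-C7 measuring 2.00 Å at the saddle and an H9-O6 distance of 1.14 Å in the transition state. These two bonds then come to an O9-C7 distance of 1.37 Å in the path's last minimum and an H9-O6 distance of 0.98 Å at the path's end.

The bond from the acetyl carbon to the ring shows C7-N8 measuring 1.46 Å at the start of the path, then a C7-N8 distance of 1.51 Å at the transition state. The forecast of 1.62 Å for C7-N8 proved 0.11 Å too long.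

The hydroxyl bond of the substrate shows O9-H9 of length 0.99 Å at the start of the path, then an O9-H9 distance of 1.29 Å at the saddle. The guess of 1.25 Å for O9-H9 lay 0.04 Å too short. Zero-point energy is not part of the electronic energies, while a hydrogen moves in this step. At the end of this path the imidazole has left the carbon; a shallow tetrahedral adduct on the way is not ruled out at the reference level.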